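Let us take this slowly and start with what is on the board: `C/[CH:3]=[CH:1]/[CH:2]=[CH2:7].Clc1ccccc1[CH:6]=[O:4]>>C[C@@H:3]1[CH:1]=[CH:2][CH2:7][C@H:6](c2ccccc2Cl)[O:4]1`. The diene `[CH2:7]=[CH:2]/[CH:1]=[CH:3]/C` carries a methyl group on C3 and ends in the methylene carbon C7. The aldehyde `[O:4]=[CH:6]c1ccccc1Cl` brings its carbonyl, C6 and O4. Two bonds form, C7-C6 and C3-O4, and the product `C[C@@H]1C=CC[C@H](c2ccccc2Cl)O1` is a six-membered ring holding one oxygen.

Now we draw the partner reaction beneath it: `C/[CH:3]=[CH:1]/[CH:2]=[CH2:7].C1COC([CH:6]=[O:4])O1>>C[C@H:3]1[CH:1]=[CH:2][CH2:7][C@@H:6](C2OCCO2)[O:4]1`. The diene stays as it was. What we have changed is the group on C6, the carbonyl carbon that receives C7. In the 2-chlorophenyl member, C6 bears a benzene ring with chlorine on the ring carbon next to the point of attachment. In the 1,3-dioxolan-2-yl member, C6 bears a five-membered ring whose attached carbon carries two oxygens. The change therefore stands directly on a reacting atom.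

What does that group do to the barrier? The forecaster reasoned that the 1,3-dioxolan-2-yl group would withdraw electron density through the sigma framework and offer no conjugation to the carbonyl. It expected a more electrophilic aldehyde there. The forecaster argued that the 2-chlorophenyl ring would conjugate with the carbonyl in the reactant and that part of this conjugation would be lost along the path. The forecaster concluded that the 1,3-dioxolan-2-yl member would have the lower barrier, and it guessed a size for the gap.

Unless the sentence names something else, read every energy as electronic energy at ωB97M-V/def2-TZVP on geometries from B3LYP-D3(BJ)/def2-SVP in the gas phase and every barrier as measured from the separated molecules. The blind forecast that the 1,3-dioxolan-2-yl member would have the lower barrier holds: the barrier in electronic energy above the separated molecules at ωB97M-V/def2-TZVP//B3LYP-D3(BJ)/def2-SVP in the gas phase for the 2-chlorophenyl member, 19.9 kcal/mol, is higher than that for the 1,3-dioxolan-2-yl member, 16.4 kcal/mol. On the size of the gap, the blind forecast of 2.0 kcal/mol for the gap by which the 1,3-dioxolan-2-yl member would lie below the other, both barriers taken in electronic energy above the separated molecules at ωB97M-V/def2-TZVP//B3LYP-D3(BJ)/def2-SVP in the gas phase, came out 1.5 kcal/mol too small, which counts as a hit. From the calculation we write on the board that the barrier in electronic energy above the separated molecules at ωB97M-V/def2-TZVP//B3LYP-D3(BJ)/def2-SVP in the gas phase of the 1,3-dioxolan-2-yl member lies 3.5 kcal/mol below that of the 2-chlorophenyl member.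

Next we look at the two transition states, with two bonds to take in turn. The changed group stands on C6. Our question now is C7-C6, the bond made at that very carbon. The bond orders are of Wiberg's kind, in the IAO basis, at B3LYP-D3(BJ)/def2-SVP. On length, C7-C6 at the transition state of the 1,3-dioxolan-2-yl member, 1.98 Å, is shorter than that bond at the transition state of the 2-chlorophenyl member, 2.05 Å. On progress in bond order, the share of its change in bond order that C7-C6 has made at the transition state of the 2-chlorophenyl member, 48%, and that at the transition state of the 1,3-dioxolan-2-yl member, 49%, are about the same.

Then C3-O4, the bond that joins O4 to the methyl-bearing carbon C3. Here the optimised structures have it that C3-O4 at the transition state of the 1,3-dioxolan-2-yl member, 2.16 Å, is longer than that bond at the transition state of the 2-chlorophenyl member, 2.00 Å. In bond order, the share of its change in bond order that C3-O4 has made at the transition state of the 1,3-dioxolan-2-yl member, 28%, is smaller than that at the transition state of the 2-chlorophenyl member, 40%. Within one member we can also set the two bonds against each other: at the transition state of the 1,3-dioxolan-2-yl member, C3-O4 is less advanced than C7-C6.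

Where does each transition state stand on the path? The transition state of the 2-chlorophenyl member is central, while the transition state of the 1,3-dioxolan-2-yl member is early. Both members end in the six-membered ring, and the reaction energy in electronic energy between the separate, relaxed molecules of the two sides at ωB97M-V/def2-TZVP//B3LYP-D3(BJ)/def2-SVP in the gas phase for the 1,3-dioxolan-2-yl member, -33.7 kcal/mol, is lower than that for the 2-chlorophenyl member, -27.8 kcal/mol.

And the C3-O4 distance at the transition state, does it go along with the barrier?

In this pair the lower barrier in electronic energy above the separated molecules at ωB97M-V/def2-TZVP//B3LYP-D3(BJ)/def2-SVP in the gas phase goes with the longer C3-O4 distance at the transition state.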